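In `COc1cccc([C:8](=[O:6])/[CH:7]=[C:2](/C)[O:1][SiH3:9])c1>>COc1cccc(/[C:8]([O:6][SiH3:9])=[CH:7]/[C:2](C)=[O:1])c1`, one bond has to be made, O6-Si9, and one has to be broken, O1-Si9. As drawn, from left to right, this step is a 1,5-shift of a silyl group between the two oxygens of a silyl enol ether of a 1,3-dicarbonyl compound. The reactant, `COc1cccc([C:8](=[O:6])/[CH:7]=[C:2](/C)[O:1][SiH3:9])c1`, carries its silyl group on O1, and O1 is bonded to C2. C2 also bears a methyl group and stands in a double bond to C7. C7 bears one hydrogen and is joined to C8, the carbon of a ketone carbonyl whose oxygen is O6. C8 is also bonded to a benzene ring, which has a methoxy group meta to that attachment. The reacting chain runs O1, C2, C7, C8, O6, with Si9 at its O1 end in the reactant. Across the C7-C2 double bond, as drawn, C8 and O1 stand cis, and the methyl group on C2 stands trans to C8. Si9 carries three hydrogens and is the one atom that changes partners: it parts from O1 and takes up O6. Four further bonds change their order along the chain. C8-C7 rises to a double bond and C2-O1 rises to a double bond, while O6-C8 drops to a single bond and C7-C2 drops to a single bond. The product, `COc1cccc(/[C:8](=[CH:7]/[C:2](C)=[O:1])[O:6][SiH3:9])c1`, has O6 linking Si9 to C8, and C8 now bears the aryl ring, O6 and a double bond to C7. C2 now bears the methyl group and a ketone carbonyl with O1. As drawn, O6 and C2 stand cis across the new C8-C7 double bond. Both barriers are electronic energies in the gas phase, counted from the reactant at its lowest located minimum, on geometries from B3LYP-D3(BJ)/def2-SVP. -0.4 kcal/mol: by so much this step's barrier moves from M06-2X/def2-TZVP, 4.9 kcal/mol, to ωB97M-V/def2-TZVP, 4.5 kcal/mol. Its class, 96 steps computed alike, has a median of -1.3 kcal/mol for that change, with eight of ten from -1.8 kcal/mol to -0.6 kcal/mol: this step lies over the upper end of that span. For a next step of this class computed alike: add the class's median to the barrier at M06-2X/def2-TZVP and allow for 0.7 kcal/mol: in eight of ten or more of these steps the sum lay that near the barrier at ωB97M-V/def2-TZVP. On this step itself 4.9 kcal/mol with the median added gives 3.6 kcal/mol, 0.9 kcal/mol from the 4.5 kcal/mol at ωB97M-V/def2-TZVP: outside that allowance; taken as it is, the barrier at M06-2X/def2-TZVP misses that at ωB97M-V/def2-TZVP by 0.4 kcal/mol; this step is itself among the 96 steps counted.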